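I start with the ring of atoms in which the bonds change, and the drawn reaction gives me its members: `C1CO[B:2]([CH2:8][CH:5]=[CH2:9])O1.c1coc([CH:3]=[O:6])n1>>c1coc([C@H:3]([CH2:9][CH:5]=[CH2:8])[O:6][B:2]2OCCO2)n1`. As drawn, from left to right, this step is an allylboration of an aldehyde. In the first structure, B2 stands in a five-membered ring with two oxygens and carries the three-carbon chain C8, C5, C9. In the second, C3 carries O6 and a five-membered ring holding nitrogen and oxygen. I walk round the reacting atoms: B2, C8, C5, C9, C3, O6. That makes a ring of six atoms at the saddle point, and its shape there is a boat. Now the bonds. C9-C3 forms. B2-O6 forms. C8-B2 breaks. C5-C8 rises to a double bond, and C9-C5 drops to a single bond. O6-C3 drops to a single bond too.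

The saddle point and the minima on both sides were optimised at B3LYP-D3(BJ)/def2-SVP. Every other level here is a single point on those geometries. So I have two questions. How high is the barrier at each level? And how large is the reaction energy at each?

First, the convention: what follows is electronic energy at B3LYP-D3(BJ)/def2-SVP in the gas phase wherever nothing else is named, with each barrier counted from the separated molecules. I begin with a barrier in electronic energy above the separated molecules at B3LYP-D3(BJ)/def2-SVP in the gas phase that comes to 4.1 kcal/mol. Beside it I set a -42.1 kcal/mol reaction energy in electronic energy between the separate, relaxed molecules of the two sides at B3LYP-D3(BJ)/def2-SVP in the gas phase.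

Next I keep the basis set and change the functional. This step now has a barrier in electronic energy above the separated molecules at B3LYP/def2-SVP//B3LYP-D3(BJ)/def2-SVP in the gas phase that comes to 12.8 kcal/mol. For the two sides I get a -35.9 kcal/mol reaction energy in electronic energy between the separate, relaxed molecules of the two sides at B3LYP/def2-SVP//B3LYP-D3(BJ)/def2-SVP in the gas phase. I note the shift: going from B3LYP-D3(BJ)/def2-SVP to B3LYP/def2-SVP//B3LYP-D3(BJ)/def2-SVP, in electronic energy in the gas phase, raises the barrier, counted from the separated molecules, by 8.7 kcal/mol.

Now I swap the basis set. I get a barrier in electronic energy above the separated molecules at B3LYP/6-31G(d)//B3LYP-D3(BJ)/def2-SVP in the gas phase that comes to 13.9 kcal/mol. The two sides are separated by a -34.6 kcal/mol reaction energy in electronic energy between the separate, relaxed molecules of the two sides at B3LYP/6-31G(d)//B3LYP-D3(BJ)/def2-SVP in the gas phase. Again the shift: going from B3LYP-D3(BJ)/def2-SVP to B3LYP/6-31G(d)//B3LYP-D3(BJ)/def2-SVP, in electronic energy in the gas phase, raises the barrier, counted from the separated molecules, by 9.8 kcal/mol.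

I hold this basis set and change the functional. The step has a barrier in electronic energy above the separated molecules at M06-2X/6-31G(d)//B3LYP-D3(BJ)/def2-SVP in the gas phase that comes to 4.3 kcal/mol. With it comes a -47.2 kcal/mol reaction energy in electronic energy between the separate, relaxed molecules of the two sides at M06-2X/6-31G(d)//B3LYP-D3(BJ)/def2-SVP in the gas phase. I write this one down as well: going from B3LYP-D3(BJ)/def2-SVP to M06-2X/6-31G(d)//B3LYP-D3(BJ)/def2-SVP, in electronic energy in the gas phase, moves the barrier, counted from the separated molecules, by 0.2 kcal/mol, which counts as about the same.

Two levels remain, and they share a basis set. I take the first, which gives a barrier in electronic energy above the separated molecules at ωB97X-D/def2-TZVP//B3LYP-D3(BJ)/def2-SVP in the gas phase that comes to 13.8 kcal/mol. Its partner is a -38.9 kcal/mol reaction energy in electronic energy between the separate, relaxed molecules of the two sides at ωB97X-D/def2-TZVP//B3LYP-D3(BJ)/def2-SVP in the gas phase. On to its shift: going from B3LYP-D3(BJ)/def2-SVP to ωB97X-D/def2-TZVP//B3LYP-D3(BJ)/def2-SVP, in electronic energy in the gas phase, raises the barrier, counted from the separated molecules, by 9.7 kcal/mol.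

One more. The step has a barrier in electronic energy above the separated molecules at ωB97M-V/def2-TZVP//B3LYP-D3(BJ)/def2-SVP in the gas phase that comes to 11.0 kcal/mol. Its partner is a -42.1 kcal/mol reaction energy in electronic energy between the separate, relaxed molecules of the two sides at ωB97M-V/def2-TZVP//B3LYP-D3(BJ)/def2-SVP in the gas phase. I close the list with the shift: going from B3LYP-D3(BJ)/def2-SVP to ωB97M-V/def2-TZVP//B3LYP-D3(BJ)/def2-SVP, in electronic energy in the gas phase, raises the barrier, counted from the separated molecules, by 6.9 kcal/mol.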